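`C/[CH:9]=[N+:3](/C)[O-:7].CO/[CH:5]=[CH:2]/C>>CO[C@H:5]1[C@H:9](C)[N:3](C)[O:7][C@@H:2]1C`

`C/[CH:9]=[N+:3](/C)[O-:7].C/[CH:2]=[CH:5]/C(F)(F)F>>C[C@@H:9]1[N:3](C)[O:7][C@H:2](C)[C@H:5]1C(F)(F)F`

The pair shown is made of two reactions of a single class: each time, from left to right as drawn, a 1,3-dipolar cycloaddition of a nitrone to an alkene.

Both reactions have the same nitrone on the left-hand side: C9 carries a methyl group and is double-bonded to N3, and N3 carries a second methyl group and O7. N3 bears the formal positive charge and O7 the formal negative one. The other molecule on the left-hand side is in each case an alkene with the double bond C5-C2 and a methyl group on C2. The right-hand side of each reaction is one molecule without formal charges, with a ring of five atoms: N3, O7, C2, C5 and C9. Two bonds form, the same in both members: C9-C5 and O7-C2. C9-N3 drops to a single bond, and C5-C2 drops to a single bond. On the right-hand side C2, C5 and C9 are stereocentres, each drawn with a defined configuration. The one group that is changed stands on C5. In the methoxy member it is a methoxy group, bonded through its oxygen; in the trifluoromethyl member it is a trifluoromethyl group, bonded through its carbon. On the left-hand side the group sits on an atom of the double bond; on the right-hand side it sits on the ring carbon that carries the new bond C9-C5, next to C2.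

Which member has the lower, that is the more negative, reaction energy is said only for differences above 1.0 kcal/mol; the reaction energies compared are electronic ones, for the gas phase; at neither level is a structure relaxed again: reactants and products stand as optimised at B3LYP-D3(BJ)/def2-SVP; both reaction energies are defined alike: the difference between the separate, relaxed molecules of the two sides, with the left-hand side subtracted.

For the reaction energy at B3LYP/def2-SVP the calculation returns -19.8 kcal/mol for the methoxy member and -25.1 kcal/mol for the trifluoromethyl member: a difference of 5.3 kcal/mol, and the trifluoromethyl member lies lower.

At B3LYP-D3(BJ)/def2-SVP, -26.5 kcal/mol is computed as the reaction energy of the methoxy member, -32.7 kcal/mol as that of the trifluoromethyl member; the two differ by 6.2 kcal/mol, with the trifluoromethyl member the lower.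

Run the trifluoromethyl member's reaction forwards and the methoxy member's backwards, on paper: the energy of that exchange is the trifluoromethyl member's reaction energy less the methoxy member's.

Putting B3LYP-D3(BJ)/def2-SVP in place of B3LYP/def2-SVP shifts the methoxy member's reaction energy by -6.7 kcal/mol and the trifluoromethyl member's by -7.6 kcal/mol; with its sign, the difference is -5.3 kcal/mol before and -6.2 kcal/mol after the change, 0.9 kcal/mol apart.

From 654 reactions of this class 542 pairs were formed and counted: a pair's difference changes by a median of 0.6 kcal/mol, against 7.2 kcal/mol for a reaction energy alone, both as sizes; in eight pairs out of ten the change is 1.2 kcal/mol or less; ranking is possible at B3LYP/def2-SVP for 382 pairs: at B3LYP-D3(BJ)/def2-SVP the ranking comes out the same in 344, opposite in 2, too close to call in 36; the pairs counted for the class include this pair.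

Given a further pair from this class, the difference at B3LYP/def2-SVP is kept as the estimate at B3LYP-D3(BJ)/def2-SVP, with 1.2 kcal/mol either way covering eight cases out of ten; of the 382 ranked pairs the ranking survives in 344; single reaction energies are shifted at least twice as much, 7.2 kcal/mol against 0.6 kcal/mol in the median; the counts compare one setting with the other and give no verdict on either level.

Held against that rule, this pair's difference changes by 0.9 kcal/mol, within the rule's 1.2 kcal/mol; the ranking is the same both times: the trifluoromethyl member lies lower at B3LYP/def2-SVP and at B3LYP-D3(BJ)/def2-SVP.

How often such an estimate holds was counted on some computed cases of the class; for further cases it may hold less often.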